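What can be read off the drawings alone? In `[H]/N=C(/C)[N:4]=[C:6]=C.[CH4:7]>>[H]/N=C(/C)[NH:4][C:6](=C)[CH3:7]` methane meets a cumulene whose nitrogen N4 carries a 1-iminoethyl group. In `[CH4:7].C=[C:6]=[N:4]C=O>>C=[C:6]([NH:4]C=O)[CH3:7]` the same methane meets the same cumulene, and N4 carries a formyl group. The varied group sits directly on N4, an atom that takes up a bond in the product. C6, the carbon beside N4, has the same neighbours in both drawings. Between reactants and product C7-C6 forms, N4-H7 forms and C7-H7 breaks, and N4-C6 drops to a single bond. The reacting atoms make a ring of four atoms at the saddle point.

What would one say about the two barriers with the drawings alone in hand? The forecaster reasoned that methane offers no polarity to work with, so that the nitrogen lone pair should do the pulling on H7. It thought the formyl group would draw that lone pair toward its oxygen. The forecaster judged the imine analogue to be a weaker acceptor, and it expected the methyl on the imine carbon to feed density back. The nitrogen of the 1-iminoethyl member should then keep more of its lone pair for H7. The forecaster argued that the product side would not reverse this ordering. It therefore expected the 1-iminoethyl member to have the lower barrier, by a margin of its own naming.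

Before any energy one has to know what kind it is: what follows is electronic energy at B3LYP-D3/TZVP in the gas phase wherever nothing else is named, with each barrier counted from the separate reactants, each as the data set optimised it on its own. The energies are the RGD1 data set's own, at B3LYP-D3/TZVP; the set assigned each saddle point to its reaction with a trained classifier and reports no path followed from any of them at a DFT level; bond orders and charges are ours, at B3LYP-D3(BJ)/def2-SVP on the data set's geometries. On which member stands where: the blind forecast that the 1-iminoethyl member would have the lower barrier does not hold: the barrier in electronic energy at B3LYP-D3/TZVP in the gas phase (above the separate reactants, each as the data set optimised it on its own) for the 1-iminoethyl member, 78.0 kcal/mol, is higher than that for the formyl member, 69.6 kcal/mol. As for the size of the gap, the blind forecast of 2.0 kcal/mol for the gap by which the 1-iminoethyl member would lie below the other, both barriers taken in electronic energy at B3LYP-D3/TZVP in the gas phase (above the separate reactants, each as the data set optimised it on its own), came out 10.4 kcal/mol too large. Going from one member to the other, the barrier in electronic energy at B3LYP-D3/TZVP in the gas phase (above the separate reactants, each as the data set optimised it on its own) of the 1-iminoethyl member lies 8.4 kcal/mol above that of the formyl member.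

What has to be known about the saddle points themselves? A convention comes in here: the bond orders are of Wiberg's kind, in the IAO basis and the charges are IAO charges, at B3LYP-D3(BJ)/def2-SVP on the data set's geometries. The varied group stands on N4. The bond to ask about is N4-H7: N4-H7 has made 26% of its change in bond order at the transition state of the 1-iminoethyl member, and N4-H7 has made 21% of its change in bond order at the transition state of the formyl member. How does that bond stand beside the one that gives up H7? At the transition state of the 1-iminoethyl member, N4-H7 is less advanced than C7-H7, and at the transition state of the formyl member, N4-H7 is less advanced than C7-H7. For the formyl member the carbon-carbon bond can be set beside both: at the transition state of the formyl member, N4-H7 is less advanced than C7-C6, and at the transition state of the formyl member, C7-H7 and C7-C6 are about equally far along. What charge sits on the substituted nitrogen? The computed populations say that the charge on N4 at the transition state of the formyl member, -0.49 e, is more negative than that at the transition state of the 1-iminoethyl member, -0.44 e. At the methane carbon, the charge on C7 at the transition state of the formyl member, -0.51 e, is more positive than that at the transition state of the 1-iminoethyl member, -0.54 e. For the rest, the two members are about the same in the share of its change in bond order that C7-C6 has made, the share of its change in bond order that C7-H7 has made, the charge on H7 and the charge on C6, all at the transition state. On the position of each saddle point, the transition state is central in both members. What remains is the product side, where the reaction energy in electronic energy at B3LYP-D3/TZVP in the gas phase (between the molecules of the two sides, each as the data set optimised it on its own) for the formyl member, -33.9 kcal/mol, is lower than that for the 1-iminoethyl member, -26.4 kcal/mol.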